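Bonds to make and break in `[CH:9]#[CH:2].CCC[S:8][OH:1]>>CCC[S@:8]([CH:2]=[CH2:9])=[O:1]`: C9-H1 and C2-S8 form, O1-H1 breaks. As drawn, from left to right, this step is a syn addition of a sulfenic acid to an alkyne over five centres, giving the vinyl sulfoxide. The left-hand molecule is ethyne, with C9 and C2 joined by a triple bond and one hydrogen on each. The right-hand molecule has S8 carrying an unbranched propyl chain and O1, and O1 carrying H1. Each alkyne carbon takes one new partner: sulfur on C2, hydrogen on C9. C9-C2 drops to a double bond, which leaves C9 as a methylene end with two hydrogens and C2 with one hydrogen plus S8. The sulfur-oxygen link is drawn single on the left and double on the right. In the product, sulfur bears the propyl chain, the vinyl group and oxygen, and it is drawn with a defined configuration. Each barrier stands above the separated molecules; all barriers rest on electronic energies from B3LYP-D3(BJ)/def2-SVP; the structures are the gas-phase ones throughout, and a solvent model is laid on them in single-point calculations. From the gas phase to a conductor-like polarizable continuum model of acetonitrile this step's barrier goes from 7.7 kcal/mol to 10.9 kcal/mol; the shift with the change of medium is +3.2 kcal/mol. Taking the 338 counted steps of the class together, the shifts centre on a median of +3.0 kcal/mol, with eight of ten inside +2.3 kcal/mol to +3.7 kcal/mol; this step belongs to those counted and lies within that span. When a further step of the class is taken up, the barrier in the conductor-like model of acetonitrile is estimated as the one in the gas phase plus 3.0 kcal/mol; that estimate has a margin of 0.7 kcal/mol (so far does the span reach from its median); the margin takes up the spread of the shift: how near a continuum model comes to a real solvent is another matter. On the present step 7.7 kcal/mol plus 3.0 kcal/mol comes out at 10.7 kcal/mol, while the conductor-like model of acetonitrile gives 10.9 kcal/mol, a distance of 0.2 kcal/mol, inside the margin; without the 3.0 kcal/mol of the rule the gap is 3.2 kcal/mol.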